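What bonds have to change in `C/[N:5]=[CH:7]/[CH:4]=[CH:3]\[O:8][C:1](=O)C1CCCC1>>C[N:5](/[CH:7]=[CH:4]\[CH:3]=[O:8])[C:1](=O)C1CCCC1`, and what barrier do I allow for on a step of this kind?

N5-C1 has to be made and O8-C1 has to be broken. As drawn, from left to right, this step is a 1,5-shift of an acyl group from oxygen to nitrogen. Let us read the reactant along its chain. N5 bears a methyl group and is double-bonded to C7, which carries one hydrogen and is joined by a single bond to C4. C4 is double-bonded to C3, and C3, with one hydrogen of its own, is singly bonded to O8; C7 and O8 stand cis across C4-C3 as drawn. O8 is the ester oxygen: it bears C1, the carbonyl carbon, whose other substituent is a cyclopentane ring. In the product, N5, now an amide nitrogen, bears the acyl group beside its methyl group and C7. C3 is now an aldehyde carbon: C3-O8 rises to a double bond and C4-C3 drops to a single bond. N5-C7 drops to a single bond, and C7-C4 rises to a double bond, with N5 and C3 cis across it.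

Counted from the reactant at its lowest located minimum: electronic energies, gas phase, geometries from B3LYP-D3(BJ)/def2-SVP throughout. From M06-2X/def2-TZVP to ωB97M-V/def2-TZVP this step's barrier goes from 15.5 kcal/mol to 14.4 kcal/mol: by -1.1 kcal/mol. The 146 steps of its class computed alike show -0.9 kcal/mol in the median for that change, eight of ten between -1.8 kcal/mol and -0.5 kcal/mol: this step lies inside that span. For a next step of this class computed alike, add the class's median to its barrier at M06-2X/def2-TZVP and allow 0.9 kcal/mol either way for the barrier at ωB97M-V/def2-TZVP: eight of ten or more of the counted steps lay inside. For this step the sum of 15.5 kcal/mol and the median is 14.6 kcal/mol; the barrier at ωB97M-V/def2-TZVP is 14.4 kcal/mol, 0.2 kcal/mol away, within the allowance; without the median the distance is 1.1 kcal/mol. The 146 steps counted include this step.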